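In `CO/[C:6](=[CH:1]/[CH:9]=[CH:11]\[CH:5]=[CH2:10])[CH2:8]C>>CO[C:6](/[CH:1]=[CH:9]\[CH:11]=[CH:5]/[CH3:10])=[CH:8]/C`, C6 carries a methoxy group and an ethyl group, and the methylene carbon of that ethyl group, C8, holds the hydrogen H8. From C6 a chain of three double bonds runs out, C6-C1, C9-C11 and C5-C10, and it ends at the methylene end C10. H8 has to travel from one end of this system to the other: H8-C8 breaks and H8-C10 forms. C6-C1, C9-C11 and C5-C10 each drop to a single bond, while C8-C6, C1-C9 and C11-C5 each rise to a double bond. C10 ends up in a methyl group. As drawn, from left to right, this step is a [1,7]-sigmatropic hydrogen shift.

From the structures, the forecaster reasoned that the methoxy-bearing double bond beside C8 should raise the electron density at the migration origin and bring the barrier somewhat below that of an unsubstituted triene. It reasoned that coiling the chain would cost energy and push the barrier back up. For the overall step, the forecaster expected the product's double bonds to be more substituted and the step to run downhill. It thought that the two cis double bonds and the extra methyl group of the product would take back part of that gain.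

The level is ωB97M-V/def2-TZVP//B3LYP-D3(BJ)/def2-SVP in the gas phase and the energies are given in electronic energy, unless something else is named; a barrier is counted from the reactant at its lowest located minimum. The calculation finds a 30.4 kcal/mol barrier in electronic energy above the reactant at its lowest located minimum at ωB97M-V/def2-TZVP//B3LYP-D3(BJ)/def2-SVP in the gas phase. The blind forecast of 24.0 kcal/mol for the barrier in electronic energy above the reactant at its lowest located minimum at ωB97M-V/def2-TZVP//B3LYP-D3(BJ)/def2-SVP in the gas phase was 6.4 kcal/mol too low.

The kinds of energy come next. With zero-point energy, the saddle point stands at a 27.5 kcal/mol barrier in electronic energy with zero-point energy above the reactant at its lowest located minimum at ωB97M-V/def2-TZVP//B3LYP-D3(BJ)/def2-SVP in the gas phase. Enthalpy comes with a 26.6 kcal/mol barrier in enthalpy above the reactant at its lowest located minimum at ωB97M-V/def2-TZVP//B3LYP-D3(BJ)/def2-SVP in the gas phase. Free energy in the harmonic treatment brings a 29.7 kcal/mol barrier in free energy (harmonic, 1 atm) above the reactant at its lowest located minimum at ωB97M-V/def2-TZVP//B3LYP-D3(BJ)/def2-SVP in the gas phase. Going from electronic energy to free energy (harmonic, 1 atm) at B3LYP-D3(BJ)/def2-SVP in the gas phase moves the barrier, counted from the reactant at its lowest located minimum, by 0.7 kcal/mol, which counts as about the same. The treatment of low modes after Grimme places each vibration's entropy between that of a harmonic oscillator and that of a free rotor, closer to the rotor the softer the vibration, and it leaves zero-point energy and enthalpy harmonic. This treatment yields a 29.0 kcal/mol barrier in free energy (low modes after Grimme, 1 atm) above the reactant at its lowest located minimum at ωB97M-V/def2-TZVP//B3LYP-D3(BJ)/def2-SVP in the gas phase. A change of standard state gives a 29.7 kcal/mol barrier in free energy (harmonic, 1 M) above the reactant at its lowest located minimum at ωB97M-V/def2-TZVP//B3LYP-D3(BJ)/def2-SVP in the gas phase and a 29.0 kcal/mol barrier in free energy (low modes after Grimme, 1 M) above the reactant at its lowest located minimum at ωB97M-V/def2-TZVP//B3LYP-D3(BJ)/def2-SVP in the gas phase.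

The starting point of the count can be moved as well. The minimum at the reactant end of the path is a starting point of its own, with a 21.8 kcal/mol barrier in electronic energy above the minimum at the reactant end of the path at ωB97M-V/def2-TZVP//B3LYP-D3(BJ)/def2-SVP in the gas phase.

That leaves where the step leads. The path has a reaction energy in electronic energy between the minima at the two ends of the path at B3LYP-D3(BJ)/def2-SVP in the gas phase that comes to -0.5 kcal/mol. It also has a reaction energy in electronic energy between the minima at the two ends of the path at ωB97M-V/def2-TZVP//B3LYP-D3(BJ)/def2-SVP in the gas phase that comes to -1.1 kcal/mol. The step shows a reaction energy in electronic energy between the separate, relaxed molecules of the two sides at ωB97M-V/def2-TZVP//B3LYP-D3(BJ)/def2-SVP in the gas phase that comes to 3.9 kcal/mol. The blind forecast of -4.0 kcal/mol for the reaction energy in electronic energy between the separate, relaxed molecules of the two sides at ωB97M-V/def2-TZVP//B3LYP-D3(BJ)/def2-SVP in the gas phase was 7.9 kcal/mol too low.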